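`C[C:8](=O)/[CH:4]=[CH:7]\[OH:3]`

The ring of atoms in which the bonds change holds C8, C4, C7 and O3, the four reacting atoms at the saddle point of `C[C:8](=O)/[CH:4]=[CH:7]\[OH:3]>>C[C:8](=O)[OH:3].[CH:7]#[CH:4]`. In this step, as in every member of its class, a carbon-oxygen bond forms, a carbon-carbon bond breaks, a carbon-oxygen bond breaks and a carbon-carbon double bond becomes a triple bond; the members are steps that start from one molecule, all from a public data set and recomputed here. Of a structure only the changing bonds, and which of them have an atom in common, decide on membership; 10 non-hydrogen atoms is the largest member's size. The reactant `C[C:8](=O)/[CH:4]=[CH:7]\[OH:3]` is a chain of four carbons that carries a ketone group and an enol hydroxyl group. C8 is the carbonyl carbon: it bears the methyl group and the doubly bonded oxygen, and it is joined to C4. C4 carries one hydrogen and stands in a double bond to C7. C7 carries one hydrogen and the hydroxyl oxygen O3, and O3 bears its own hydrogen. As drawn, the acetyl group on C4 and the hydroxyl group on C7 stand cis across C7-C4. In the step, C7-O3 and C8-C4 break, and one molecule gives two. New in the acetic acid `C[C:8](=O)[OH:3]` is C8-O3: C8 now bears the methyl group, the carbonyl oxygen and the hydroxyl group of O3. New in the acetylene `[CH:7]#[CH:4]` is the triple bond C7-C4, and each of its two carbons now bears one hydrogen. The two barriers are taken from the minimum at the reactant end of the path; one level serves throughout, B3LYP-D3(BJ)/def2-SVP, for geometries and harmonic frequencies too; free energies are for an ideal gas at 1 atm, 298.15 K; in this class one molecule passes through the saddle point. A free energy of activation holds more than the electronic barrier: the changes in zero-point energy and thermal enthalpy, and the entropy change times minus the temperature. In free energy the barrier of this step reads 94.9 kcal/mol, in electronic energy 98.2 kcal/mol: they differ by the correction, -3.3 kcal/mol. -3.0 kcal/mol is the median correction over 78 of the class's steps, and -4.5 kcal/mol to -2.0 kcal/mol holds four in five of them; the step told here lies inside that range. Taking 3.0 kcal/mol off the electronic barrier of each of these steps gave the one in free energy to within 1.5 kcal/mol in at least four cases in five: the margin to keep. Here: 98.2 kcal/mol less 3.0 kcal/mol leaves 95.2 kcal/mol, against 94.9 kcal/mol computed: 0.3 kcal/mol apart, inside the margin.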